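Notes on the cyclobutanone `COC[CH:7]1[CH2:2][C:4](=O)[CH2:6]1`: a four-membered all-carbon ring with one ketone group and one side chain. The ketone carbon is C4. The methoxymethyl group sits on C7, the ring carbon across from C4. C2 and C6 are the plain methylenes that flank the carbonyl, each joined to both C4 and C7. As drawn they are equivalent, and which one ends up in which product is a matter of labelling. The ether oxygen is off the ring, separated from C7 by one methylene, with the methyl group beyond it.

Drawn with labels, the step is `COC[C@@H:7]1[CH2:2][C:4](=O)[CH2:6]1>>COC[CH:7]=[CH2:6].O=[C:4]=[CH2:2]`.

Read the right-hand side: two open-chain molecules, `[CH2:6]=[CH:7]COC` and `[CH2:2]=[C:4]=O`, and no ring left anywhere. Now walk around the ring. C2-C7 breaks. C6-C4 breaks. These two bonds stand opposite each other in the ring and share no atom. The other two ring bonds stay. C2-C4 rises to a double bond, which leaves C4 doubly bonded to both C2 and its oxygen: that is the ketene. C7-C6 rises to a double bond, and that is the alkene, with a terminal methylene at C6 and the side chain at C7, an allyl methyl ether.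

Count the atoms and nothing is lost: every atom of the reactant lands in one of the two products. C2 keeps its two hydrogens, C6 keeps its two, C7 keeps its one. Nothing outside the ring changes its bonds, and no new bond joins atoms that were apart in the reactant. Read backwards, the same change of connectivity joins a ketene and an alkene into the ring.

What remains is the height of the saddle point that separates the reactant from the two fragments.

No structure was relaxed in a solvent: each number there rests on single points at the gas-phase geometries and is set against the gas phase; energies are electronic, at B3LYP-D3(BJ)/def2-SVP, the barrier counted from the minimum at the reactant end of the path; 0.5 kcal/mol or less counts as about the same.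

For this cleavage the calculation gives a barrier of 46.1 kcal/mol in the gas phase.

In the conductor-like model acetonitrile lowers the barrier by 1.6 kcal/mol and toluene lowers it by 0.9 kcal/mol.

The methoxymethyl group stays on C7 in `C=CCOC`.

In SMD acetonitrile lowers the barrier by 0.6 kcal/mol and toluene raises it by 0.4 kcal/mol: the second counts as about the same as in the gas phase.

Between the conductor-like model and SMD the barrier differs most for toluene: by 1.3 kcal/mol, SMD's being the higher.

By charge is meant the IAO charge.

The labelled atoms are the ring carbons C2, C4, C6 and C7 as drawn: C2-C7 breaks, C6-C4 breaks, C2-C4 rises to a double bond and C7-C6 rises to a double bond.

The labelled atoms bear 0.12 e less charge, whatever its sign, at the transition state than at the reactant end of the path.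

Take 100 steps computed alike whose labelled atoms bear over 0.10 e less charge, signs aside, at the transition state: acetonitrile in the conductor-like model lowers the barrier in 31 of them, leaves it about the same in 36 and raises it in 33; this step is among the 31 with the lower barrier; in SMD acetonitrile lowers this step's barrier.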